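`C/[N+:5]([O-:4])=[CH:3]/C#N.CS(=O)(=O)/[N:6]=[CH:2]/C`

How far apart do a step's two reaction energies lie, and what margin do I keep when I estimate one from the other on a further step?

Start with the ring of five atoms in which the bonds change, C2, C3, N5, O4 and N6, and with the reaction as drawn: `C/[N+:5]([O-:4])=[CH:3]/C#N.CS(=O)(=O)/[N:6]=[CH:2]/C>>CS(=O)(=O)[N:6]1[O:4][N:5](C)[C@H:3](C#N)[C@H:2]1C`.

As drawn, from left to right, this step is a 1,3-dipolar cycloaddition of a nitrone to an imine. This way round is one of two ways in which these two partners could add; calculation alone does not settle which way such partners take in an experiment.

On the left stand two molecules. The nitrone carries a formal positive charge on N5 and a formal negative charge on O4, with N5 double-bonded to C3. N5 bears a methyl group, and C3 bears a cyano group and one hydrogen. The imine has a double bond between C2 and N6; C2 bears a methyl group and one hydrogen, and N6 bears a methylsulfonyl group. On the right stands one molecule, a saturated ring of five atoms with no formal charges. Two bonds form. C3-C2 is the new bond between the two carbon ends, and O4-N6 is the new bond between the oxygen of the nitrone and the nitrogen of the imine. C3-N5 drops to a single bond, and C2-N6 drops to a single bond. C2 and C3, neither of them a stereocentre on the left, are drawn as stereocentres on the right.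

For both reaction energies the reactant side's energy is taken off the product side's: a difference between the separate, relaxed molecules of the two sides; the geometries, the harmonic frequencies and the energies all come from one level, B3LYP-D3(BJ)/def2-SVP in the gas phase; in this class two molecules become one; 298.15 K, every species an ideal gas at 1 atm. The correction of this step is +17.1 kcal/mol: its reaction energy is 8.0 kcal/mol in electronic energy and 25.1 kcal/mol in free energy. The entropy term alone comes to +14.9 kcal/mol: the product is one molecule where two moved and turned freely, and that motion is now vibration; zero-point energy and thermal enthalpy make up the other +2.2 kcal/mol of the correction. Leaving the class aside and counting all 22,021 computed steps in which two molecules become one, none larger than 28 non-hydrogen atoms, the corrections have their median at +18.1 kcal/mol; +16.1 kcal/mol to +19.7 kcal/mol holds four in five; so a step of no known class is estimated by its electronic reaction energy plus 18.1 kcal/mol, with 2.0 kcal/mol as the margin. That margin comes from the classes counted, most of them cycloadditions, and does not hold for every class: many steps that join two molecules add only about 15 kcal/mol. The 73 steps counted for this class have their median correction at +17.6 kcal/mol, and four in five of the corrections lie between +17.0 kcal/mol and +18.6 kcal/mol; this step lies inside that range. With the class known, add 17.6 kcal/mol to a further step's electronic reaction energy to get the one in free energy, with a margin of 1.0 kcal/mol (how far that range reaches from its median); neither margin says how accurate a reaction energy is at this level: each measures the spread of the correction. On this step the coarser rule gives 26.1 kcal/mol against 25.1 kcal/mol computed: 1.0 kcal/mol apart, inside the coarser rule's margin of 2.0 kcal/mol. By the class's median, 8.0 kcal/mol plus 17.6 kcal/mol, the estimate for this step is 25.6 kcal/mol: a gap of 0.5 kcal/mol to the computed 25.1 kcal/mol, inside the class's margin of 1.0 kcal/mol; here the class's rule comes nearer.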